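`C[N:2]=[C:1]=Nc1cccnc1.[O:3]=[CH:7][OH:9]`

A methyl group sits on N2 of the carbodiimide `C[N:2]=[C:1]=Nc1cccnc1`, and the other nitrogen carries a pyridine ring, joined through a ring carbon separated from the ring nitrogen by one further carbon. C1 stands between these two nitrogens, doubly bonded to each. Its partner is formic acid, `[O:3]=[CH:7][OH:9]`: C7 carries one hydrogen, a double bond to O3 and a single bond to O9, and O9 carries H9. The product side holds one molecule, `C[NH:2]/[C:1](=N/c1cccnc1)[O:3][CH:7]=[O:9]`. As drawn, from left to right, this step is an addition of a carboxylic acid to a carbodiimide over a ring of six, giving the O-acylisourea. Two bonds are new on the product side, N2-H9 and C1-O3, and O9-H9 is gone. H9 passes from O9 to N2. N2-C1 drops to a single bond, as does O3-C7, and C7-O9 rises to a double bond. In the product, N2 carries the methyl group, the former H9 and C1. C1 is bonded to N2, to O3 and, by a double bond, to the nitrogen bearing the pyridine ring. O3 links C1 to C7, which bears a hydrogen and the carbonyl oxygen O9, a formyl group on O3. Electronic energies in the gas phase are used throughout; both levels are run on one set of geometries, from B3LYP-D3(BJ)/def2-SVP; by reaction energy is meant the difference between the separate, relaxed molecules of the two sides. At M06-2X/def2-TZVP this step's reaction energy is -17.9 kcal/mol; at ωB97M-V/def2-TZVP it is -18.9 kcal/mol: the reaction energy shifts by -1.0 kcal/mol. Among the 71 steps counted for this class, the median shift is -1.1 kcal/mol and eight of ten fall between -1.4 kcal/mol and -0.8 kcal/mol; not among those counted, this step lies inside that span. With a further step of this class in hand, the class's rule gives that step's reaction energy at ωB97M-V/def2-TZVP as the one at M06-2X/def2-TZVP less 1.1 kcal/mol, allowing 0.3 kcal/mol, that span's farthest reach from its median; it is the shift's spread that the margin measures: how near either level comes to the true value is another matter. On this step: -17.9 kcal/mol less 1.1 kcal/mol gives -19.0 kcal/mol; the calculation at ωB97M-V/def2-TZVP has -18.9 kcal/mol, a gap of 0.1 kcal/mol, inside the margin; taken over unchanged, the value at M06-2X/def2-TZVP would lie 1.0 kcal/mol from the one at ωB97M-V/def2-TZVP.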